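Before any energy, what sits on the atoms that must react? The step is drawn as `CC(C)(C)[CH2:5]/[CH:10]=[CH:6]\[CH:8]=[CH:9]/[C:1](F)=[CH2:3]>>CC(C)(C)/[CH:5]=[CH:10]/[CH:6]=[CH:8]\[CH:9]=[C:1](\F)[CH3:3]`. C5 carries a tert-butyl group and H5, and it is joined to C10. C3 is a methylene end bound to C1, and C1 carries the fluorine. What must change can be read off the two sides. H5-C3 forms and H5-C5 breaks. C5-C10, C6-C8 and C9-C1 each rise to a double bond, while C10-C6, C8-C9 and C1-C3 each drop to a single bond.

As drawn, from left to right, this step is a [1,7]-sigmatropic hydrogen shift.

What could be argued from the drawing alone? The forecaster pictured the chain curling so that C5 and C3 approach each other. It reasoned that the tert-butyl group should weaken the H5-C5 bond. It thought that the fluorine should slightly activate C3 as the acceptor. The forecaster then guessed a barrier from these points. The forecaster argued that more substituted double bonds and relief from the cis arrangements should make the product more stable. The forecaster expected the step to run downhill.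

How high is the climb, and counted from where? Barriers are counted from the reactant at its lowest located minimum; unless something else is named they are given in electronic energy, in the gas phase, at ωB97M-V/def2-TZVP//B3LYP-D3(BJ)/def2-SVP. The saddle point presents a barrier of 26.4 kcal/mol in electronic energy above the reactant at its lowest located minimum at ωB97M-V/def2-TZVP//B3LYP-D3(BJ)/def2-SVP in the gas phase. The blind forecast of 23.0 kcal/mol for the barrier in electronic energy above the reactant at its lowest located minimum at ωB97M-V/def2-TZVP//B3LYP-D3(BJ)/def2-SVP in the gas phase was 3.4 kcal/mol too low.

Which other zero does the path offer? The minimum at its reactant end supplies a barrier of 22.6 kcal/mol in electronic energy above the minimum at the reactant end of the path at ωB97M-V/def2-TZVP//B3LYP-D3(BJ)/def2-SVP in the gas phase.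

What happens to the number on other levels? On the geometries optimised at B3LYP-D3(BJ)/def2-SVP, the saddle point's and those of the minima on both sides, the barrier in electronic energy above the reactant at its lowest located minimum in the gas phase comes to 21.0 kcal/mol at B3LYP-D3(BJ)/def2-SVP, 22.3 kcal/mol at B3LYP-D3(BJ)/def2-TZVP, 19.0 kcal/mol at PBE0-D3(BJ)/def2-SVP, 24.0 kcal/mol at ωB97X-D/def2-TZVP and 26.4 kcal/mol at ωB97M-V/def2-TZVP. Each comparison can start from the level that supplied the geometries. Take the basis set: going from B3LYP-D3(BJ)/def2-SVP to B3LYP-D3(BJ)/def2-TZVP//B3LYP-D3(BJ)/def2-SVP, in electronic energy in the gas phase, raises the barrier, counted from the reactant at its lowest located minimum, by 1.3 kcal/mol. A change of functional at the same basis set gives a second answer: going from B3LYP-D3(BJ)/def2-SVP to PBE0-D3(BJ)/def2-SVP//B3LYP-D3(BJ)/def2-SVP, in electronic energy in the gas phase, lowers the barrier, counted from the reactant at its lowest located minimum, by 2.0 kcal/mol. The third comparison changes both: going from B3LYP-D3(BJ)/def2-SVP to ωB97X-D/def2-TZVP//B3LYP-D3(BJ)/def2-SVP, in electronic energy in the gas phase, raises the barrier, counted from the reactant at its lowest located minimum, by 3.0 kcal/mol.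

Does a continuum medium move the barrier? Going from the gas phase to a conductor-like polarizable continuum model of acetonitrile at B3LYP-D3(BJ)/def2-SVP, in electronic energy, moves the barrier, counted from the reactant at its lowest located minimum, by 0.2 kcal/mol, which counts as about the same. With the other model of that solvent, going from the gas phase to the SMD (solvation model based on density) continuum model of acetonitrile at B3LYP-D3(BJ)/def2-SVP, in electronic energy, moves the barrier, counted from the reactant at its lowest located minimum, by 0.1 kcal/mol, which counts as about the same. The second solvent remains to be checked. Going from the gas phase to a conductor-like polarizable continuum model of toluene at B3LYP-D3(BJ)/def2-SVP, in electronic energy, moves the barrier, counted from the reactant at its lowest located minimum, by 0.1 kcal/mol, which counts as about the same. Its other model completes the set: going from the gas phase to the SMD (solvation model based on density) continuum model of toluene at B3LYP-D3(BJ)/def2-SVP, in electronic energy, moves the barrier, counted from the reactant at its lowest located minimum, by 0.1 kcal/mol, which counts as about the same.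

Where does the step lead? The path ends with a reaction energy of -3.4 kcal/mol in electronic energy between the minima at the two ends of the path at ωB97M-V/def2-TZVP//B3LYP-D3(BJ)/def2-SVP in the gas phase. The geometry's own level gives a reaction energy of -4.2 kcal/mol in electronic energy between the minima at the two ends of the path at B3LYP-D3(BJ)/def2-SVP in the gas phase. The step also has a reaction energy of -4.7 kcal/mol in electronic energy between the separate, relaxed molecules of the two sides at ωB97M-V/def2-TZVP//B3LYP-D3(BJ)/def2-SVP in the gas phase. The blind forecast of -7.0 kcal/mol for the reaction energy in electronic energy between the separate, relaxed molecules of the two sides at ωB97M-V/def2-TZVP//B3LYP-D3(BJ)/def2-SVP in the gas phase was 2.3 kcal/mol too low.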